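The problem is this. The reaction is `C=[C:7](O)[O:6]/[C:1](N)=[CH:2]/N>>C=[C:7](O)[CH:2](N)[C:1](N)=[O:6]`, one molecule on each side. On the convention: unless something else is named, an energy here is an electronic energy at B3LYP-D3/TZVP in the gas phase, and a barrier is counted from the reactant as the data set optimised it on its own. The RGD1 data set reports no path followed from this saddle point at a DFT level; it assigned the saddle point to this reaction with a trained classifier; the energies, at B3LYP-D3/TZVP, are the set's own, and the bond orders and charges are ours, at B3LYP-D3(BJ)/def2-SVP on the set's geometries. The data set lists this step in the opposite direction: the side told here as the reactant is the one that it lists as the product, and the barrier told here is counted from the data set's own energies of the saddle point and of that side. How high is the barrier of this step, and what is its reaction energy?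

Which bonds change? In the reactant, O6 is the bridge between two carbon atoms: C7, which also bears a hydroxyl group and a terminal methylene group, and C1, which bears an amino group and is doubly bonded to C2. C2 bears one hydrogen and a second amino group. In the product, C7 is bonded to C2, and O6 is bonded to C1 alone. So C7-O6 breaks and C7-C2 forms. C1-C2 drops to a single bond, and C1-O6 rises to a double bond. The group at C7 keeps its hydroxyl and its methylene group on both sides.

What kind of transition state goes with that? The four reacting atoms, C7, O6, C1 and C2, form a ring of four atoms at the saddle point.

What would one expect for the barrier from the structures alone? The forecaster reasoned that a four-centre shift of this kind is poorly allowed by its orbitals, so that the barrier should not be small. It argued that the two amino groups should make C2 a strong nucleophile. It pictured C7 as an electrophilic centre that its hydroxyl group would stabilise when the bond to O6 stretches. The forecaster concluded that such a polar transition state should bring the barrier down compared with an unsubstituted shift.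

How high is the barrier? The calculation gives a barrier of 48.2 kcal/mol in electronic energy at B3LYP-D3/TZVP in the gas phase (above the reactant as the data set optimised it on its own). On the barrier: the blind forecast of 28.0 kcal/mol for the barrier in electronic energy at B3LYP-D3/TZVP in the gas phase (above the reactant as the data set optimised it on its own) was 20.2 kcal/mol too low.

What would one expect for the two distances in the ring? The forecaster expected the bond from C7 to O6 to be stretched beyond its normal length. It thought that the new bond from C7 to C2 would be somewhat longer than that one.

How long are the two bonds at the saddle point? The calculation gives C7-O6 at 1.80 Å and C7-C2 at 2.12 Å at the transition state. On the breaking bond: the forecast of 1.98 Å for C7-O6 was 0.18 Å too long. On the forming bond: the forecast of 2.10 Å for C7-C2 was 0.02 Å too short, which counts as a hit.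

How far have the bonds changed there? A word on the terms: by bond order is meant the Wiberg bond order in the IAO basis, by charge the IAO charge, at B3LYP-D3(BJ)/def2-SVP on the data set's geometries. The calculation gives a C7-O6 bond order of 0.47 at the transition state and a C7-C2 bond order of 0.41. In shares of the change between reactant and product: C7-O6 has made 54% of its change in bond order, and C7-C2 has made 41% of its change in bond order. For the pair, the two forming and breaking bonds have made 47% of their change in bond order on average, and the transition state is central. The two bonds that only change their order show a C1-C2 bond order of 1.14 at the transition state and a C1-O6 bond order of 1.36.

How is the charge spread over the ring? The calculation finds C7 with a charge of 0.32 e, C2 with a charge of -0.27 e and O6 with a charge of -0.41 e.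

What is the reaction energy? The product has a carbonyl group at C1 and a new carbon-carbon single bond, where the reactant had a carbon-oxygen single bond and a carbon-carbon double bond. For this exchange the calculation gives a reaction energy in electronic energy at B3LYP-D3/TZVP in the gas phase (between the molecules of the two sides, each as the data set optimised it on its own) that comes to -37.8 kcal/mol.

And the way back? For the reverse reaction the calculation gives a reverse barrier in electronic energy at B3LYP-D3/TZVP in the gas phase (above the product as the data set optimised it on its own) that comes to 85.9 kcal/mol.

Answer: a barrier of 48.2 kcal/mol in electronic energy at B3LYP-D3/TZVP in the gas phase (above the reactant as the data set optimised it on its own); a reaction energy of -37.8 kcal/mol in electronic energy at B3LYP-D3/TZVP in the gas phase (between the molecules of the two sides, each as the data set optimised it on its own).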